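Start with the ring of six atoms in which the bonds change, and read it off the reaction as drawn: `F[B-:3](F)([CH2:8][CH:9]=[CH2:5])[N+:2](Cc1ccc(Cl)cc1)=[CH2:6]>>F[B:3](F)[N:2](Cc1ccc(Cl)cc1)[CH2:6][CH2:5][CH:9]=[CH2:8]`. As drawn, from left to right, this step is a transfer of the allyl group from boron to the imine carbon within the adduct of an allylborane with an imine, over a ring of six, giving an aminoborane. Which atoms make up that ring? Walk along it from boron: B3, C8, C9, C5, C6, N2, and back to B3. On the left you have one molecule, with the formal minus charge on B3 and the formal plus charge on N2. Its allyl group is bonded to B3 through C8 and has its double bond between C9 and C5, while N2 holds a double bond to the methylene carbon C6. You can see that C5 and C6 are the two open ends of a chain of six atoms. What stands on the right? Again one molecule, this one with no formal charges, in which a chain of four carbons runs from N2 through C6, C5 and C9 to C8. Which bonds are new, and which are gone? C5-C6 forms and joins the two open ends, and C8-B3 breaks. What happens to the double bonds? C5-C9 drops to a single bond, N2-C6 drops to a single bond, and C9-C8 rises to a double bond. And what sits at the reacting atoms? You find two fluorine atoms at B3, a para-chlorobenzyl group at N2, and hydrogens at the four carbons of the ring: two each at C5, C6 and C8, one at C9.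

Throughout this class one molecule becomes another; everything here is at B3LYP-D3(BJ)/def2-SVP in the gas phase, the geometries and harmonic frequencies too; both reaction energies are taken between the reactant and the product, each at its lowest located minimum, the reactant side's energy being taken off the product side's; each species counts as an ideal gas at 1 atm, 298.15 K; what is called the entropy term is minus the temperature times the change of entropy: plus where entropy is lost, minus where it is gained. The correction of this step is +1.2 kcal/mol: its reaction energy is -24.7 kcal/mol in electronic energy and -23.5 kcal/mol in free energy. This correction is made of +1.7 kcal/mol in zero-point energy and thermal enthalpy and -0.5 kcal/mol in the entropy term. Leaving the class aside and counting all 17,607 computed steps in which one molecule becomes another, none larger than 26 non-hydrogen atoms, +0.1 kcal/mol is the median correction, and from -1.6 kcal/mol to +3.1 kcal/mol lie four in five; so the rule by the count of molecules reads, for a step of no known class: its electronic reaction energy unchanged, with 3.0 kcal/mol as the margin. In this class by itself 192 steps are counted: a median correction of +1.5 kcal/mol, with four in five from +0.5 kcal/mol to +2.6 kcal/mol; this step lies inside that range. On a further step of the class the estimate of the reaction energy in free energy is its electronic reaction energy plus 1.5 kcal/mol, with a margin of 1.1 kcal/mol, that range's farthest reach from its median, which covers at least four in five of the counted steps; neither margin says how accurate a reaction energy is at this level: each measures the spread of the correction; the class's margin, 1.1 kcal/mol, is more than half of its median correction's 1.5 kcal/mol: the class's rule tells the sign of the correction rather than its size. Worked on this step, the rule by the count of molecules keeps -24.7 kcal/mol; the calculation has -23.5 kcal/mol; the two lie 1.2 kcal/mol apart, inside the count's margin of 3.0 kcal/mol. With the class's median instead, -24.7 kcal/mol plus 1.5 kcal/mol makes -23.2 kcal/mol, 0.3 kcal/mol away from the computed -23.5 kcal/mol, inside the class's margin of 1.1 kcal/mol; on this step the class's rule is the closer of the two.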